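`c1ccc([C:3]#[N+:2][N-:5][C:6](C2OCCO2)=[CH2:7])cc1`

Four bonds have to change, C3-C7, N5-C6, C3-N2 and C6-C7, and all four can be read off the drawn reaction: `c1ccc([C:3]#[N+:2][N-:5][C:6](C2OCCO2)=[CH2:7])cc1>>c1ccc([C:3]2=[N:2][N:5]=[C:6](C3OCCO3)[CH2:7]2)cc1`. The step drawn here, read from left to right, is a 1,5-electrocyclisation of an N-vinyl nitrile imine.

The starting molecule is an open chain with a benzene ring at one end and a carbon-carbon double bond at the other. The phenyl group sits on C3, and C3 is triply bonded to N2. N2 carries a formal positive charge and its neighbour N5 a formal negative charge. N5 is joined to C6. C6 bears a dioxolane ring through that ring's acetal carbon and is double-bonded to C7. C7 is the methylene end of the chain and carries two hydrogens and nothing else.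

Of the four bonds, one is new: C3-C7 forms, joining C3 to the methylene end. No bond breaks outright in the drawing. The other three change order. C3-N2 drops from a triple to a double bond. N5-C6 rises to a double bond. C6-C7 drops to a single bond. The formal charges on N2 and N5 are gone in the drawn product, which is neutral.

What is new in the product is a five-membered ring of C3, N2, N5, C6 and C7, with two carbon-nitrogen double bonds in it. C3 keeps its phenyl group, C6 keeps its dioxolane ring, and C7 is now a ring methylene between them.

The geometries come from B3LYP-D3(BJ)/def2-SVP; the barriers, electronic energies in the gas phase, count from the reactant at its lowest located minimum. At B3LYP-D3(BJ)/def2-SVP this step's barrier is 18.5 kcal/mol, at ωB97M-V/def2-TZVP 13.4 kcal/mol: a move by -5.1 kcal/mol. That move has a median of -3.2 kcal/mol in its class (52 steps computed alike) and runs from -4.3 kcal/mol to -2.9 kcal/mol in eight of ten: this step lies under the lower end of that span. What to allow for on a next step of this class computed alike: 1.1 kcal/mol around the barrier at B3LYP-D3(BJ)/def2-SVP with the class's median added, as in eight of ten or more of these steps. For this step the sum is 15.3 kcal/mol and the barrier at ωB97M-V/def2-TZVP 13.4 kcal/mol: 1.9 kcal/mol apart, outside the allowance; without the median added the miss is 5.1 kcal/mol; this step is itself among the 52 steps counted.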